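Student: What barrier does this step have in two kinds of calculation, and what do I allow for on a next step of the same kind?

Tutor: Let us begin with the drawing and the groups that sit at the reacting atoms: `CN(C)C(=O)[C:3](=[CH2:8])[CH2:7][O:2][S@@:5](C)=O>>CN(C)C(=O)[C:3]([CH2:8][S@:5](C)(=O)=[O:2])=[CH2:7]`. As drawn, from left to right, this step is a [2,3] rearrangement of an allyl sulfinate to an allyl sulfone. In the reactant, C3 stands in the middle of the allyl unit and carries the dimethylamide group through its carbonyl carbon. C3 is double-bonded to the methylene end C8 and single-bonded to the methylene C7. C7 bears O2, which links it to the sulfur atom S5. S5 carries a methyl group and one further oxygen, doubly bonded. The C7-O2 bond breaks, and the new C8-S5 bond forms. C8-C3 drops to a single bond, C3-C7 rises to a double bond, and O2-S5 rises to a double bond. At the saddle point, C8, C3, C7, O2 and S5 form a ring of five atoms. In the product, `[CH2:7]=[C:3]([CH2:8][S:5](C)(=O)=[O:2])C(=O)N(C)C`, C7 is the new methylene end, C8 bears the sulfur, and S5 bears its methyl group and two doubly bonded oxygens. On geometries from B3LYP-D3(BJ)/def2-SVP throughout: electronic energies in the gas phase, with barriers from the reactant at its lowest located minimum. At M06-2X/def2-TZVP this step's barrier is 33.2 kcal/mol, at ωB97M-V/def2-TZVP 31.8 kcal/mol: a move by -1.4 kcal/mol. Among the 38 steps of its class computed alike the median move is -1.4 kcal/mol; between -1.8 kcal/mol and -1.1 kcal/mol lie eight of ten: this step lies inside that span. For a next step of this class computed alike, add the class's median to its barrier at M06-2X/def2-TZVP and allow 0.4 kcal/mol either way for the barrier at ωB97M-V/def2-TZVP: eight of ten or more of the counted steps lay inside. If nothing is added, this step's barrier at M06-2X/def2-TZVP is 1.4 kcal/mol off the one at ωB97M-V/def2-TZVP; the class's median added gives a sum of 31.8 kcal/mol, 0.0 kcal/mol away: within the allowance. This step is not among the 38 steps counted.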